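In `N#C[C:2]1(C#N)[CH2:6][N:1]1c1ccc(-c2ccco2)cc1>>N#C[C-:2](C#N)[N+:1](c1ccc(-c2ccco2)cc1)=[CH2:6]`, C2-C6 has to break, and no bond has to form. C2 is the ring carbon that bears both cyano groups, C6 is the ring methylene, and N1 is the ring nitrogen. N1 also bears a phenyl ring with a furan ring at its para position. That aryl group and the two cyano groups stay attached throughout.

The reactant holds a three-membered ring, and the drawn product has lost it. In that product N1-C6 rises to a double bond. N1 carries a formal plus charge, and C2 carries a formal minus charge. As drawn, from left to right, this step is a ring opening of an aziridine to an azomethine ylide.

How high is the climb to the saddle point of this step? The level is ωB97M-V/def2-TZVP//B3LYP-D3(BJ)/def2-SVP in the gas phase and the energies are given in electronic energy, unless something else is named; a barrier is counted from the reactant at its lowest located minimum. For the opening of this ring, the calculation finds a 32.3 kcal/mol barrier in electronic energy above the reactant at its lowest located minimum at ωB97M-V/def2-TZVP//B3LYP-D3(BJ)/def2-SVP in the gas phase.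

From where else can the count begin? The reactant at its lowest located minimum is one zero. The minimum at the reactant end of the path is a starting point of its own. From that minimum, the same saddle point carries a 32.1 kcal/mol barrier in electronic energy above the minimum at the reactant end of the path at ωB97M-V/def2-TZVP//B3LYP-D3(BJ)/def2-SVP in the gas phase.

What becomes of the barrier when the energy is taken at other levels of theory, on unchanged structures? With the saddle point and the minima on both sides kept as optimised at B3LYP-D3(BJ)/def2-SVP, the barrier in electronic energy above the reactant at its lowest located minimum in the gas phase comes to 24.1 kcal/mol at B3LYP-D3(BJ)/def2-SVP, 25.2 kcal/mol at B3LYP/6-31G(d), 32.3 kcal/mol at M06-2X/def2-TZVP, 28.5 kcal/mol at PBE0-D3(BJ)/def2-TZVP and 32.3 kcal/mol at ωB97M-V/def2-TZVP.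

Each of these can also be set against the level of the geometry itself. Take them in turn. For the first, going from B3LYP-D3(BJ)/def2-SVP to B3LYP/6-31G(d)//B3LYP-D3(BJ)/def2-SVP, in electronic energy in the gas phase, raises the barrier, counted from the reactant at its lowest located minimum, by 1.1 kcal/mol. Next, going from B3LYP-D3(BJ)/def2-SVP to M06-2X/def2-TZVP//B3LYP-D3(BJ)/def2-SVP, in electronic energy in the gas phase, raises the barrier, counted from the reactant at its lowest located minimum, by 8.2 kcal/mol. Then, going from B3LYP-D3(BJ)/def2-SVP to PBE0-D3(BJ)/def2-TZVP//B3LYP-D3(BJ)/def2-SVP, in electronic energy in the gas phase, raises the barrier, counted from the reactant at its lowest located minimum, by 4.4 kcal/mol.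

What does a surrounding continuum do to the barrier? The calculation treats two solvents, each with two models. For the polar nitrile solvent, going from the gas phase to a conductor-like polarizable continuum model of acetonitrile at B3LYP-D3(BJ)/def2-SVP, in electronic energy, lowers the barrier, counted from the reactant at its lowest located minimum, by 2.0 kcal/mol. With its second model, going from the gas phase to the SMD (solvation model based on density) continuum model of acetonitrile at B3LYP-D3(BJ)/def2-SVP, in electronic energy, lowers the barrier, counted from the reactant at its lowest located minimum, by 1.8 kcal/mol. Now the aromatic solvent. For this one, going from the gas phase to a conductor-like polarizable continuum model of toluene at B3LYP-D3(BJ)/def2-SVP, in electronic energy, moves the barrier, counted from the reactant at its lowest located minimum, by 0.9 kcal/mol, which counts as about the same. With its second model, going from the gas phase to the SMD (solvation model based on density) continuum model of toluene at B3LYP-D3(BJ)/def2-SVP, in electronic energy, lowers the barrier, counted from the reactant at its lowest located minimum, by 1.2 kcal/mol.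

Where does the step lead, once the ring has opened? The step has a reaction energy in electronic energy between the minima at the two ends of the path at ωB97M-V/def2-TZVP//B3LYP-D3(BJ)/def2-SVP in the gas phase that comes to 6.4 kcal/mol. The path also has a reaction energy in electronic energy between the minima at the two ends of the path at B3LYP-D3(BJ)/def2-SVP in the gas phase that comes to -1.9 kcal/mol.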